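Two bonds have to break and two have to form in `C[CH2:3][OH:8].FC(F)[C:4](C1OCCO1)=[O:9]>>C[CH:3]=[O:8].FC(F)[C@@H:4](C1OCCO1)[OH:9]`: H3-C3 and O8-H8 break, while H3-C4 and H8-O9 form. So H3 moves from carbon to carbon, from C3 to C4, and H8 moves from oxygen to oxygen, from O8 to O9. Alongside these, C3-O8 rises to a double bond and C4-O9 drops to a single bond. On the left, C3 of the alcohol carries a methyl group and O8. The ketone carries two groups: a difluoromethyl group and a five-membered ring with two oxygens in it. On the right, the old alcohol has become an aldehyde and the old ketone has become an alcohol, so the two molecules have swapped roles.

The step drawn here, read from left to right, is an uncatalysed transfer of two hydrogens from an alcohol to a carbonyl group.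

Before I plan around a step like this, I want to know how high the climb is. Which figure do I get, and how does that figure move when the method of scoring the energy changes on the same structures?

To put a height on it, what follows is electronic energy at ωB97M-V/def2-TZVP on geometries from B3LYP-D3(BJ)/def2-SVP in the gas phase, with each barrier counted from the separated molecules, wherever nothing else is named. With that convention, the step faces a barrier that comes to 19.8 kcal/mol above the separated molecules, in electronic energy at ωB97M-V/def2-TZVP//B3LYP-D3(BJ)/def2-SVP in the gas phase.

That figure belongs to one way of scoring the structures. Next I want the other scorings side by side, on the same geometries.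

One set of structures, the saddle point and the minima on both sides as optimised at B3LYP-D3(BJ)/def2-SVP, gives a barrier in electronic energy above the separated molecules in the gas phase of 9.5 kcal/mol at B3LYP-D3(BJ)/def2-SVP, 18.2 kcal/mol at M06-2X/6-311+G(d,p), 16.3 kcal/mol at M06-2X/6-31G(d) and 19.8 kcal/mol at ωB97M-V/def2-TZVP.

Then come the shifts, each one against the method that produced the geometries.

In electronic energy in the gas phase, the change from B3LYP-D3(BJ)/def2-SVP to M06-2X/6-311+G(d,p)//B3LYP-D3(BJ)/def2-SVP raises the barrier, counted from the separated molecules, by 8.7 kcal/mol. For the other comparison, in electronic energy in the gas phase, the change from B3LYP-D3(BJ)/def2-SVP to M06-2X/6-31G(d)//B3LYP-D3(BJ)/def2-SVP raises the barrier, counted from the separated molecules, by 6.8 kcal/mol.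

Where does the step lead once both hydrogens have moved?

The step has a reaction energy of -12.7 kcal/mol between the minima at the two ends of the path, in electronic energy at B3LYP-D3(BJ)/def2-SVP in the gas phase. It has a reaction energy of -13.2 kcal/mol between the minima at the two ends of the path, in electronic energy at ωB97M-V/def2-TZVP//B3LYP-D3(BJ)/def2-SVP in the gas phase.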